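`CCC[C:1]1=[C:4](C)[CH2:9]S[CH2:5]1>>CCC[c:1]1[c:4](C)[cH:9]s[cH:5]1.[H][H]`

`COC(=O)O[C:1]1=[C:4](C)[CH2:9]S[CH2:5]1>>COC(=O)O[c:1]1[c:4](C)[cH:9]s[cH:5]1.[H][H]`

The pair shown is made of two reactions of a single class: each time, from left to right as drawn, a loss of dihydrogen from a five-membered ring (a 1,4-elimination across the ring).

One thing separates the two drawings: the group on C1. In the propyl member C1 carries a propyl chain, joined through carbon; in the methoxycarbonyloxy member it carries a methoxycarbonyloxy group, joined through oxygen. The left-hand side of each reaction is one molecule, a five-membered ring of four carbons and one sulfur. In that ring C5 and C9 are the two carbons bonded to sulfur, each with two hydrogens, and C1 and C4 are joined by the ring's one double bond. The right-hand side is two molecules: a thiophene ring and dihydrogen. The bond changes are alike in both members. H9-C9 breaks, C5-H5 breaks, and the new bond H9-H5 forms. With the thiophene ring written in alternating bonds, C1-C5 rises to a double bond, C9-C4 rises to a double bond, and C4-C1 drops to a single bond. On both sides of each reaction the changed group sits on C1, an atom whose ring bonds change, and C1 stands next to C5, the carbon that holds H5 on the left.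

The reaction energies compared are electronic ones, for the gas phase; one definition serves both members: right-hand side less left-hand side, taken between the separate, relaxed molecules of the two sides; reactants and products keep the structures optimised at B3LYP-D3(BJ)/def2-SVP, at whichever level their energy is computed; lower means more negative or less positive, and a lower member is named only where the two differ by more than 1.0 kcal/mol.

The propyl member has a reaction energy of 16.4 kcal/mol at B3LYP-D3(BJ)/def2-SVP, the methoxycarbonyloxy member one of 17.3 kcal/mol; with a difference of 0.9 kcal/mol no lower member is named.

At B3LYP-D3(BJ)/def2-TZVP the reaction energy of the propyl member is 13.8 kcal/mol and that of the methoxycarbonyloxy member 15.2 kcal/mol: a difference of 1.4 kcal/mol, and the propyl member lies lower.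

The difference, the methoxycarbonyloxy member's reaction energy less the propyl member's, is itself a reaction energy: that of a formal exchange, the methoxycarbonyloxy member's reaction run forwards and the propyl member's run backwards.

The shifts from B3LYP-D3(BJ)/def2-SVP to B3LYP-D3(BJ)/def2-TZVP are -2.6 kcal/mol (the propyl member) and -2.1 kcal/mol (the methoxycarbonyloxy member); that takes the difference from +0.9 kcal/mol to +1.4 kcal/mol: a change of 0.5 kcal/mol.

In this class, where 247 pairs of 215 reactions are counted, by size, reaction energies shift by 1.0 kcal/mol in the median and differences change by 0.1 kcal/mol; eight in ten differences change by no more than 0.2 kcal/mol; a lower member can be named at B3LYP-D3(BJ)/def2-SVP in 97 pairs: at B3LYP-D3(BJ)/def2-TZVP the same member is lower in 93, the other in none, and the call is too close in 4; the pairs counted for the class include this pair.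

In the case of one more pair from this class, no correction is applied: the difference at B3LYP-D3(BJ)/def2-SVP is taken over at B3LYP-D3(BJ)/def2-TZVP, and eight times out of ten that misses by 0.2 kcal/mol or less; of the 97 ranked pairs the ranking survives in 93; for a single reaction energy the median shift is 1.0 kcal/mol: at least twice a difference's 0.1 kcal/mol; what is measured is the change of level, not the error of either level.

The rule, applied to this pair, misses by 0.5 kcal/mol, outside the 0.2 kcal/mol allowed; the call is too close at B3LYP-D3(BJ)/def2-SVP; at B3LYP-D3(BJ)/def2-TZVP the lower reaction energy belongs to the propyl member.

How often such an estimate holds was counted on some computed cases of the class; for further cases it may hold less often.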